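Two bonds have to be made in `C/[N:3]=[N+:6](\C)[N-:4]c1cccc(F)c1.Br[C:8]#[CH:7]>>C[N:3]1[N:6](C)[N:4](c2cccc(F)c2)[C:8](Br)=[CH:7]1`, N3-C7 and N4-C8, and the drawing has none that breaks: each end nitrogen of one molecule takes up a carbon of the other. One reactant is an open chain of three nitrogen atoms. N6 stands in the middle of it, drawn with a positive charge and carrying a methyl group, N4 stands at one end, drawn with a negative charge, and N3 stands at the other end, joined to N6 by a double bond. The other reactant is an alkyne of two carbon atoms, C7 and C8. At N3-C7 the nitrogen bears a methyl group and the carbon a hydrogen; at N4-C8 the nitrogen bears a phenyl ring with a fluorine meta to the attachment point, and the carbon bears a bromine atom. N3-N6 drops to a single bond, and C7-C8 drops to a double bond. The product contains a new ring of five atoms, three of them nitrogen and two of them carbon. In the product, N6 and N4 carry no formal charge, and each of the three nitrogens has three single bonds.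

47 reactions that we have computed ourselves make up a card (a summary in numbers, counted over reactions of one class) of this reaction's class: each is, as drawn, a 1,3-dipolar cycloaddition of an azimine to an alkyne; they all pair an azimine that bears methyl groups on its middle nitrogen and one end nitrogen and a group on the other, with a terminal alkyne; of each the card counts the path that bonds the substituted carbon of the alkyne to the end nitrogen of the dipole that bears no methyl group; they have 15 to 19 non-hydrogen atoms in all. The setting: electronic energy, ωB97M-V/def2-TZVP//B3LYP-D3(BJ)/def2-SVP, the gas phase; a barrier is measured from the separated molecules. Half of the card's barriers lie under 15.1 kcal/mol, half over it; the middle eight tenths reach from 11.3 kcal/mol to 17.7 kcal/mol. On its own members, one left out at a time, the card's estimate errs by 2.4 kcal/mol on the mean and stays within two kcal/mol for 51% of them. For this reaction, left out of the count, the card says 15.0 kcal/mol. Computed for this reaction itself, the barrier is 15.2 kcal/mol. That lies inside the span of the card's middle eight tenths. The estimate missed by 0.2 kcal/mol, too low; that is smaller than the card's mean error of 2.4 kcal/mol. At the saddle point, the card has N3-C7 between 1.96 Å and 2.06 Å in eight of ten reactions and estimates 2.01 Å; calculated: 2.03 Å; the card has N4-C8 between 2.24 Å and 2.46 Å in eight of ten reactions and estimates 2.33 Å; calculated: 2.34 Å. Of the two forming bonds, estimate and calculation have the same one as the longer: N4-C8.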